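The forecaster saw the drawn structures and the bonds that change, and it saw no number from the calculation: `C1[C@@H]([C@H](CC[N:7]1C)CC)NC(=O)c1c2nc[nH]c2ccc1.C[CH2:6][Br:5]>>CC[C@H]1CC[N@+:7](C)([CH2:6]C)C[C@@H]1NC(=O)c1cccc2[nH]cnc12.[Br-:5]`.

The substrate is a ring amine. N7 stands in the ring and bears a methyl group, and the ring also carries an ethyl group and an amide that leads on to a benzimidazole. The bromoethane offers C6, a methylene carbon bonded to Br5. In the product N7 bears four carbons and a positive charge, and Br5 is a bromide ion. N7-C6 forms and C6-Br5 breaks.

As drawn, the step is a displacement of halide from an alkyl halide by a tertiary amine.

The forecaster reasoned that two neutral molecules would have to part into a pair of opposite charges. It thought that cost would be plain in the barrier. It thought N7 a strong nucleophile. The forecaster argued that the ring and methyl groups on N7 would press against the ethyl group of the electrophile. It expected the methyl group on C6 to add to the cost. The forecaster reasoned that the amide hydrogen could reach toward Br5 and ease its growing negative charge. Attraction between the bromoethane and the substrate should count in full against the isolated molecules. The forecaster concluded that these effects would balance out to a single figure for the barrier. It expected C6-Br5 to be strongly stretched at the saddle point, with that amide hydrogen favouring the stretch. It expected N7-C6 to stay somewhat longer than the final bond.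

The height of the step is the next question. The neural network potential OrbMol v2 produced both geometries and energies. The measure is gas-phase electronic energy, from the separated molecules, unless said otherwise. The computed step has a 14.7 kcal/mol barrier. The blind forecast of 16.0 kcal/mol for the barrier lies 1.3 kcal/mol over the calculated value. The barrier belongs to one starting conformer.

Now the saddle point itself. GFN2-xTB supplied both the charges and the Wiberg bond orders. The two changing bonds carry an N7-C6 bond order of 0.32 at the saddle and a C6-Br5 bond order of 0.53. The three atoms N7, C6 and Br5 show an angle N7-C6-Br5 of 160° in the transition structure. On the two partners, the substrate has given up charge at the saddle point, and the bromoethane has taken up charge at the transition state.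

The distances remain to be checked. The forming bond shows an N7-C6 separation of 1.52 Å at the path's product end and an N7-C6 distance of 2.08 Å at the transition state. The guess of 2.07 Å for N7-C6 is 0.01 Å shorter than the calculated value. For the bond to bromine, the optimised structures have C6-Br5 of length 1.96 Å in the path's first minimum and a C6-Br5 distance of 2.54 Å in the transition state. The forecast of 2.50 Å for C6-Br5 is 0.04 Å shorter than the calculated value. The potential was fitted to ωB97M-V with def2-TZVPD.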